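As drawn, the reaction `C/C(c1ccncc1)=[C:9]1/[CH2:6][C:8](=O)[O:5]1>>CC(c1ccncc1)=[C:9]=[CH2:6].O=[C:8]=[O:5]` has a methylene group, a carbonyl group, a ring oxygen and a fully substituted alkene carbon at its reacting atoms.

The step drawn here, read from left to right, is a loss of carbon dioxide from a 4-alkylidene beta-lactone to an allene.

The reactant is a single molecule containing a four-membered ring of three carbons and one oxygen. C9 bears the exocyclic carbon-carbon double bond, whose outer carbon carries a methyl group and a pyridine ring attached through the ring carbon opposite the nitrogen. C6 is the methylene carbon between C9 and C8. C8 is the carbonyl carbon, and O5 links it to C9. The product side holds two separate molecules. One is the allene `[CH2:6]=[C:9]=C(C)c1ccncc1`, in which C9 is the central carbon of the two adjacent double bonds and C6 is the methylene end. The other is carbon dioxide, `O=[C:8]=[O:5]`, with C8 bonded to O5 and to the former carbonyl oxygen. Two bonds break: C6-C8 and O5-C9. C6-C9 rises to a double bond, and C8-O5 rises to a double bond.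

The comparison is of electronic energies in the gas phase; the two levels differ in how the energy is computed, not in the structures: the geometries are those of B3LYP-D3(BJ)/def2-SVP; a reaction energy is the difference between the separate, relaxed molecules of the two sides. For this step the calculation gives a reaction energy of 0.3 kcal/mol at B3LYP-D3(BJ)/def2-SVP and of -5.8 kcal/mol at B3LYP-D3(BJ)/def2-TZVP: the reaction energy shifts by -6.1 kcal/mol; so the reaction energy changes sign with the level. For this class (60 counted steps), the median shift is -6.2 kcal/mol, with eight of ten between -7.3 kcal/mol and -5.8 kcal/mol; this step is among those counted and lies inside that span. As to a further step of the class, take 6.2 kcal/mol off its reaction energy at B3LYP-D3(BJ)/def2-SVP to estimate the one at B3LYP-D3(BJ)/def2-TZVP, allowing 1.1 kcal/mol, as far as that span reaches from the median; the margin is on the shift between the two levels alone, not on how accurate either level is. This step by the rule: 0.3 kcal/mol less 6.2 kcal/mol comes to -5.9 kcal/mol; the calculation at B3LYP-D3(BJ)/def2-TZVP has -5.8 kcal/mol; the difference, 0.1 kcal/mol, is inside the margin.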